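Look at this step with me: `CC(=O)[C@@H:7]([O:2][C:1](C)=[O:4])[CH2:5]C(F)(F)F>>C[C:1]([OH:4])=[O:2].CC(=O)/[CH:7]=[CH:5]/C(F)(F)F`. The forecaster thought of an ester oxygen O2 that would leave C7 while the carbonyl oxygen O4 would pluck H5 from the neighbouring C5. The step drawn here, read from left to right, is an ester pyrolysis (syn elimination of an acid from a carboxylic or carbonic ester).

Now read the drawing with me. On the right of the arrow stand two separate molecules, `C[C:1](=[O:2])[OH:4]` and `CC(=O)/[CH:7]=[CH:5]/C(F)(F)F`. The acid now carries the former H5 on O4, and O2 is its carbonyl oxygen. The enone has a C5-C7 double bond, with the acetyl group and the trifluoromethyl group trans. On the left, C7 carries the acetyl group and O2, while C5 carries the trifluoromethyl group and H5. Two bonds break, H5-C5 and C7-O2, and one forms, H5-O4. The atoms C1, O2, C7, C5, H5 and O4 make up a ring of six atoms at the transition state.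

What would those two groups do to that ring? The forecaster reasoned that the acetyl group would disfavour cationic character at C7. It reasoned that the trifluoromethyl group would acidify H5 and would stabilise negative character on C5. Both effects should push the geometry toward a balanced, somewhat carbanion-like arrangement. The forecaster expected H5-C5 to be stretched more than usual at the transition state. It expected C7-O2 to be elongated less than usual. The forecaster concluded that the two breaking bonds would be cleaved to a comparable extent and that H5-O4 would be partly made. It judged that the position would therefore be central. And the cost of all this? The forecaster argued that the acidic H5 should lower it and that the conjugation open to the ketone in the s-cis arrangement should lower it as well. It reasoned that the poor support for positive charge at C7 would partly offset this.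

Turn now to the calculation. What happens to H5-C5? The calculation takes it from H5-C5 at 1.10 Å at the reactant end of the path to H5-C5 at 1.35 Å at the transition state. The forecast of 1.40 Å for H5-C5 was 0.05 Å too long, which counts as a hit.

Now look at the bond that leaves the ester oxygen behind. The optimised structures have C7-O2 at 1.43 Å at the reactant end of the path and C7-O2 at 1.94 Å at the transition state. The forecast of 1.95 Å for C7-O2 was 0.01 Å too long, which counts as a hit.

The bond that forms needs a look as well. Along the path you meet H5-O4 at 1.25 Å and H5-O4 at 0.99 Å at the product end of the path.

What moves at the saddle point? The structure there has a single imaginary frequency of 1509i cm-1. Of the stretching of the three forming and breaking bonds in the imaginary mode, H5-C5 makes up 50%. Of the stretching of the three forming and breaking bonds in the imaginary mode, H5-O4 makes up 50%. Of the stretching of the three forming and breaking bonds in the imaginary mode, C7-O2 makes up 1%. Look also at one dihedral: the structure has an angle H5-C5-C7-O2 of 11° at the transition state.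

How far along are the bonds? You need one convention for that question: the charges are IAO charges and the bond orders are of Wiberg's kind, in the IAO basis, at B3LYP-D3(BJ)/def2-SVP. The bond order of H5-C5 at the transition state, 0.42, and that of C7-O2, 0.41, are about the same. For the bond that forms you get an H5-O4 bond order of 0.40 at the transition state. In the drawing, C5-C7 rises to a double bond, O2-C1 rises to a double bond and C1-O4 drops to a single bond. The saddle point shows a C5-C7 bond order of 1.31, an O2-C1 bond order of 1.41 and a C1-O4 bond order of 1.43. The three forming and breaking bonds have made 54% of their change in bond order on average. At the transition state, H5-O4, H5-C5 and C7-O2 are about equally far along. The blind forecast that the transition state would be central holds: the saddle point is central. The path runs in one stage.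

What does all this cost? One more convention comes in here: unless something else is named, an energy here is an electronic energy at ωB97M-V/def2-TZVP on geometries from B3LYP-D3(BJ)/def2-SVP in the gas phase and a barrier is counted from the reactant at its lowest located minimum. The overall change comes to a 19.8 kcal/mol reaction energy in electronic energy between the separate, relaxed molecules of the two sides at ωB97M-V/def2-TZVP//B3LYP-D3(BJ)/def2-SVP in the gas phase. Does a surrounding medium move the climb? At B3LYP-D3(BJ)/def2-SVP, in electronic energy, the SMD (solvation model based on density) continuum model of acetonitrile in place of the gas phase moves the barrier, counted from the reactant at its lowest located minimum, by 0.0 kcal/mol: the two values count as about the same. Now the second medium: at B3LYP-D3(BJ)/def2-SVP, in electronic energy, the SMD (solvation model based on density) continuum model of toluene in place of the gas phase moves the barrier, counted from the reactant at its lowest located minimum, by 0.1 kcal/mol: the two values count as about the same. Last comes the climb itself. Keeping the structures of the saddle point and of the minima on both sides as B3LYP-D3(BJ)/def2-SVP gave them, the barrier in electronic energy above the reactant at its lowest located minimum in the gas phase is 46.6 kcal/mol at B3LYP-D3(BJ)/def2-SVP, 45.1 kcal/mol at B3LYP-D3(BJ)/def2-TZVP, 53.4 kcal/mol at M06-2X/def2-TZVP, 49.9 kcal/mol at ωB97X-D/6-311+G(d,p) and 50.8 kcal/mol at ωB97M-V/def2-TZVP. The blind forecast of 44.0 kcal/mol for the barrier in electronic energy above the reactant at its lowest located minimum at ωB97M-V/def2-TZVP//B3LYP-D3(BJ)/def2-SVP in the gas phase was 6.8 kcal/mol too low.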